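Let us begin with what sits on the reacting atoms in `CS(=O)(=O)[N:8]=[N+:5]=[N-:2]` and `CN(C)[CH:6]=[CH2:9]`. N8 carries the methylsulfonyl group, N5 stands in the middle of the chain of three nitrogens, and N2 is the free end of that chain. On the other partner, C6 carries the dimethylamino group, while C9 is a bare methylene end. The double bond joins these two carbons.

The whole step on the board reads `CS(=O)(=O)[N:8]=[N+:5]=[N-:2].CN(C)[CH:6]=[CH2:9]>>CN(C)[C@H:6]1[N:2]=[N:5][N:8](S(C)(=O)=O)[CH2:9]1`. N8-C9 and N2-C6 are the two new bonds, C9-C6 and N5-N8 drop to single bonds, and the product holds a ring of five atoms.

The step drawn here, read from left to right, is a 1,3-dipolar cycloaddition of an azide to an alkene.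

What would one expect from these structures alone? The forecaster reasoned that the sulfonyl group on N8 would pull density out of the azide and lower its accepting orbital. It reasoned that the dimethylamino group on C6 would push density into the alkene and make C9 strongly nucleophilic. The forecaster pictured the filled orbital of the alkene feeding into the empty orbital of the azide. The forecaster concluded that this match would ease the climb, and that the barrier would sit under that of an azide adding to a plain alkene.

The forecaster reasoned that trading two pi bonds for two sigma bonds to nitrogen would be strongly favourable. It expected the lost conjugation between the amino lone pair and the alkene to pay some of that back. It expected the lost delocalisation in the azide and the weak nitrogen-nitrogen single bond in the ring to do the same. The forecaster concluded that the step would be clearly exothermic.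

To put energies on the board, we settle the terms: the level is ωB97M-V/def2-TZVP//B3LYP-D3(BJ)/def2-SVP in the gas phase, the energies are given in electronic energy and a barrier is counted from the separated molecules, unless something else is named. The calculation gives a barrier of 21.2 kcal/mol above the separated molecules, in electronic energy at ωB97M-V/def2-TZVP//B3LYP-D3(BJ)/def2-SVP in the gas phase. The blind forecast of 12.0 kcal/mol for the barrier in electronic energy above the separated molecules at ωB97M-V/def2-TZVP//B3LYP-D3(BJ)/def2-SVP in the gas phase came out 9.2 kcal/mol too low.

Now we keep the geometries and vary the method. On the geometries optimised at B3LYP-D3(BJ)/def2-SVP, the saddle point's and those of the minima on both sides, the barrier in electronic energy above the separated molecules in the gas phase comes to 11.5 kcal/mol at B3LYP-D3(BJ)/def2-SVP, 18.9 kcal/mol at B3LYP/6-31G(d), 17.0 kcal/mol at B3LYP-D3(BJ)/def2-TZVP, 23.5 kcal/mol at M06-2X/def2-TZVP and 21.2 kcal/mol at ωB97M-V/def2-TZVP. Each of these can be read as a move away from the level that made the geometries. In electronic energy in the gas phase, the change from B3LYP-D3(BJ)/def2-SVP to B3LYP/6-31G(d)//B3LYP-D3(BJ)/def2-SVP raises the barrier, counted from the separated molecules, by 7.4 kcal/mol. Next, in electronic energy in the gas phase, the change from B3LYP-D3(BJ)/def2-SVP to B3LYP-D3(BJ)/def2-TZVP//B3LYP-D3(BJ)/def2-SVP raises the barrier, counted from the separated molecules, by 5.5 kcal/mol. Then, in electronic energy in the gas phase, the change from B3LYP-D3(BJ)/def2-SVP to M06-2X/def2-TZVP//B3LYP-D3(BJ)/def2-SVP raises the barrier, counted from the separated molecules, by 12.0 kcal/mol.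

We bring in a surrounding medium last, with two models for each of two solvents. At B3LYP-D3(BJ)/def2-SVP, in electronic energy, a conductor-like polarizable continuum model of acetonitrile in place of the gas phase raises the barrier, counted from the separated molecules, by 2.0 kcal/mol, and at B3LYP-D3(BJ)/def2-SVP, in electronic energy, the SMD (solvation model based on density) continuum model of acetonitrile in place of the gas phase moves the barrier, counted from the separated molecules, by 0.7 kcal/mol: the two values count as about the same. At B3LYP-D3(BJ)/def2-SVP, in electronic energy, a conductor-like polarizable continuum model of toluene in place of the gas phase raises the barrier, counted from the separated molecules, by 1.1 kcal/mol, and at B3LYP-D3(BJ)/def2-SVP, in electronic energy, the SMD (solvation model based on density) continuum model of toluene in place of the gas phase moves the barrier, counted from the separated molecules, by 0.0 kcal/mol: the two values count as about the same.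

Where does the step lead? The calculation finds a reaction energy that comes to -21.7 kcal/mol between the minima at the two ends of the path, in electronic energy at ωB97M-V/def2-TZVP//B3LYP-D3(BJ)/def2-SVP in the gas phase. It also holds a reaction energy that comes to -15.3 kcal/mol between the minima at the two ends of the path, in electronic energy at B3LYP-D3(BJ)/def2-SVP in the gas phase. We write down a reaction energy that comes to -27.4 kcal/mol between the separate, relaxed molecules of the two sides, in electronic energy at ωB97M-V/def2-TZVP//B3LYP-D3(BJ)/def2-SVP in the gas phase. The blind forecast of -33.0 kcal/mol for the reaction energy in electronic energy between the separate, relaxed molecules of the two sides at ωB97M-V/def2-TZVP//B3LYP-D3(BJ)/def2-SVP in the gas phase came out 5.6 kcal/mol too low.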